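Take the step as drawn: `C[Si](C)(C)[C:6]1=[CH:7][S:1][C:8](C)(C)[CH:3]=[CH:2]1>>C[Si](C)(C)/[C:6](=[CH:2]/[CH:3]=[C:8](C)C)[CH:7]=[S:1]`. On the left, S1 and C8 are neighbours in a six-membered ring. C8 carries two methyl groups and is also bonded to C3. The other ring neighbour of S1 is C7, which is bonded to C6, and C6 carries the trimethylsilyl group.

The step drawn here, read from left to right, is a six-electron ring opening of a 2H-thiopyran, in which the bond from sulfur to the saturated ring carbon breaks, to an open-chain thiocarbonyl compound with a cis middle double bond.

What has to change can be read from the two drawings. S1-C8 breaks, and the ring opens. S1-C7 rises to a double bond, as do C8-C3 and C2-C6. C3-C2 and C6-C7 each drop to a single bond. The drawings end there, and a careful reader still has to ask three things. How high is the barrier? What is the reaction energy? How far does each number differ from one level to another?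

A prior question concerns the geometries, for a number is worth little until its origin is plain. The saddle point and the minima on both sides were optimised at B3LYP-D3(BJ)/def2-SVP, and every other level is a single point on those geometries. The level is B3LYP-D3(BJ)/def2-SVP in the gas phase and the energies are given in electronic energy, unless something else is named; a barrier is counted from the reactant at its lowest located minimum.

The calculation finds a 24.9 kcal/mol barrier in electronic energy above the reactant at its lowest located minimum at B3LYP-D3(BJ)/def2-SVP in the gas phase. For the two ends of the step, it gives an 11.2 kcal/mol reaction energy in electronic energy between the reactant and the product, each at its lowest located minimum at B3LYP-D3(BJ)/def2-SVP in the gas phase.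

Can these numbers be taken as they stand, or do they belong to one level alone? The test begins with a further set of single points, which give the step a 29.0 kcal/mol barrier in electronic energy above the reactant at its lowest located minimum at PBE0-D3(BJ)/def2-SVP//B3LYP-D3(BJ)/def2-SVP in the gas phase. Its two ends are separated by a 16.0 kcal/mol reaction energy in electronic energy between the reactant and the product, each at its lowest located minimum at PBE0-D3(BJ)/def2-SVP//B3LYP-D3(BJ)/def2-SVP in the gas phase. How large is the shift in the barrier? With B3LYP-D3(BJ)/def2-SVP as the reference, PBE0-D3(BJ)/def2-SVP//B3LYP-D3(BJ)/def2-SVP gives a barrier, counted from the reactant at its lowest located minimum, that is 4.1 kcal/mol higher, in electronic energy in the gas phase.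

One set of single points remains to be checked, and it gives a 30.6 kcal/mol barrier in electronic energy above the reactant at its lowest located minimum at M06-2X/6-311+G(d,p)//B3LYP-D3(BJ)/def2-SVP in the gas phase. Between the two ends it gives a 16.4 kcal/mol reaction energy in electronic energy between the reactant and the product, each at its lowest located minimum at M06-2X/6-311+G(d,p)//B3LYP-D3(BJ)/def2-SVP in the gas phase. The sceptic's last question is the size of this shift in the barrier. With B3LYP-D3(BJ)/def2-SVP as the reference, M06-2X/6-311+G(d,p)//B3LYP-D3(BJ)/def2-SVP gives a barrier, counted from the reactant at its lowest located minimum, that is 5.7 kcal/mol higher, in electronic energy in the gas phase.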